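Student: The same furan and the same nitroalkene can join in four ways; which bonds are at stake in each, and how high are the four barriers?

Begin with the bonds. The furan `N#C[c:6]1[cH:1][cH:7]o[cH:2]1` offers its two carbons next to the ring oxygen, C7 and C2. The cyano group stands on C6, which is joined to C2. Nitroethene `O=[N+]([O-])[CH:9]=[CH2:5]` offers C9, which bears the nitro group, and C5, the methylene end. In the two para paths C7-C9 forms and C2-C5 forms. In the two meta paths the alkene is turned round: C7-C5 forms and C2-C9 forms. In every path C7-C1 drops to a single bond, C6-C2 drops to a single bond, the alkene bond between C5 and C9 drops to a single bond, and C1-C6 rises to a double bond. The reacting atoms form a ring of six atoms at each transition state. Each pairing of atoms comes in an endo and an exo form, which gives four paths: endo para to `N#CC1=C[C@H]2O[C@@H]1C[C@H]2[N+](=O)[O-]`, exo para to `N#CC1=C[C@@H]2O[C@H]1C[C@H]2[N+](=O)[O-]`, endo meta to `N#CC1=C[C@H]2C[C@@H]([N+](=O)[O-])[C@@H]1O2` and exo meta to `N#CC1=C[C@H]2C[C@H]([N+](=O)[O-])[C@@H]1O2`.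

What is open? How far has each new bond come at its transition state? What charge do the reacting carbons carry there? How high is each barrier from the common zero?

A word on measures: the bond orders are of Wiberg's kind, in the IAO basis and the charges are IAO charges, at B3LYP-D3(BJ)/def2-SVP. On the place of the saddle points along the way, the transition state is central in all four paths.

Take endo para. In the calculation, C7-C9 has made 28% of its change in bond order at the transition state of the endo para path, while C2-C5 has made 58% of its change in bond order. As for the sequence, at the transition state of the endo para path, C7-C9 is less advanced than C2-C5. The alkene carbons show a charge of -0.14 e on C9 at the transition state of the endo para path and a charge of -0.26 e on C5.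

Now exo para, with the same pair of new bonds. Here C7-C9 has made 30% of its change in bond order at the transition state of the exo para path, and C2-C5 has made 57% of its change in bond order. Again at the transition state of the exo para path, C2-C5 is further along than C7-C9.

In endo meta the methylene end meets C7. The optimised saddle point is such that C7-C5 has made 53% of its change in bond order at the transition state of the endo meta path, and C2-C9 has made 36% of its change in bond order. Its alkene carbons carry a charge of -0.27 e on C5 and a charge of -0.14 e on C9.

For exo meta, C7-C5 has made 51% of its change in bond order at the transition state of the exo meta path, and C2-C9 has made 40% of its change in bond order.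

Now the energies, and the convention for them: barriers are counted from the separated molecules; unless something else is named they are given in electronic energy, in the gas phase, at ωB97M-V/def2-TZVP//B3LYP-D3(BJ)/def2-SVP. The endo para path has a barrier of 17.6 kcal/mol in electronic energy above the separated molecules at ωB97M-V/def2-TZVP//B3LYP-D3(BJ)/def2-SVP in the gas phase on the endo para path. The exo para path comes to a barrier of 18.8 kcal/mol in electronic energy above the separated molecules at ωB97M-V/def2-TZVP//B3LYP-D3(BJ)/def2-SVP in the gas phase on the exo para path. The endo meta path shows a barrier of 18.5 kcal/mol in electronic energy above the separated molecules at ωB97M-V/def2-TZVP//B3LYP-D3(BJ)/def2-SVP in the gas phase on the endo meta path. The exo meta path has a barrier of 19.3 kcal/mol in electronic energy above the separated molecules at ωB97M-V/def2-TZVP//B3LYP-D3(BJ)/def2-SVP in the gas phase on the exo meta path. Over the four, the computed values span a range of 1.7 kcal/mol between the lowest and the highest value of the barrier in electronic energy above the separated molecules at ωB97M-V/def2-TZVP//B3LYP-D3(BJ)/def2-SVP in the gas phase in the series.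

What does the switch from exo to endo do within the para pair? There, going from the exo para path to the endo para path lowers the barrier in electronic energy above the separated molecules at ωB97M-V/def2-TZVP//B3LYP-D3(BJ)/def2-SVP in the gas phase by 1.2 kcal/mol, from 18.8 kcal/mol to 17.6 kcal/mol. And between the two exo paths, the barrier in electronic energy above the separated molecules at ωB97M-V/def2-TZVP//B3LYP-D3(BJ)/def2-SVP in the gas phase on the exo meta path, 19.3 kcal/mol, and that on the exo para path, 18.8 kcal/mol, are about the same.

Do the products differ in energy? The four come out as follows, in rising order of the reaction energy in electronic energy between the separate, relaxed molecules of the two sides at ωB97M-V/def2-TZVP//B3LYP-D3(BJ)/def2-SVP in the gas phase: the exo para path, -15.6 kcal/mol, and the endo para path, -15.5 kcal/mol, and the exo meta path, -15.3 kcal/mol, and the endo meta path, -15.0 kcal/mol, about the same.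

That leaves the two endo paths, which differ in which alkene carbon meets C7. For these, the barrier in electronic energy above the separated molecules at ωB97M-V/def2-TZVP//B3LYP-D3(BJ)/def2-SVP in the gas phase of the endo meta path and that of the endo para path lie 0.9 kcal/mol apart, which counts as about the same. The verdict of the calculation is that the endo para path and the endo meta path lie too close to name a winner.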